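Notes to self, one step. In `N#C[C:8](=[O:2])[CH2:4][OH:9]>>N#C[C@H:8]([OH:2])[CH:4]=[O:9]` a cyano group sits on the carbonyl carbon C8, whose double-bonded oxygen is O2, and right next to C8 stands C4, a methylene carbon bearing the hydroxyl oxygen O9. What changes in this step is this: a carbon-hydrogen bond forms, a hydrogen-oxygen bond forms, a carbon-hydrogen bond breaks, a hydrogen-oxygen bond breaks, a carbon-oxygen single bond becomes a double bond and a carbon-oxygen double bond becomes a single bond; the class of this step holds steps that start from one molecule, taken from two public data sets and computed anew, that share one pattern of such changes with it. In the steps of one class the same bonds change and the same ones share an atom; the members have at most 10 non-hydrogen atoms.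

The reactant is one neutral, open-chain molecule with a ketone at C8. C8 has three neighbours, the cyano carbon, C4 and O2, and bears no hydrogen. C4 bears two hydrogens, H4 and an unlabelled one, and O9 bears H9. Both hydrogens that change partner start at the C4 end of the molecule, on C4 and on O9. The two atoms that take them up are the carbonyl pair, C8 and O2. C4-H4 breaks and C8-H4 forms. In the same step O9-H9 breaks and O2-H9 forms. O9-C4 rises to a double bond, and C8-O2 drops to a single bond. At the saddle point the reacting atoms form a ring of six atoms: C8, O2, H9, O9, C4 and H4. The product is an isomer of the reactant with an aldehyde at C4, which bears one hydrogen and O9 as its carbonyl oxygen. C8 now bears the former H4 and the hydroxyl group of O2 beside the cyano group and C4, which makes it a stereocentre, drawn as one configuration.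

One level throughout, B3LYP-D3(BJ)/def2-SVP, geometries and harmonic frequencies included; 298.15 K, an ideal gas at 1 atm; in this class one molecule passes through the saddle point; each barrier is taken from the minimum at the reactant end of the path. From electronic to Gibbs free energy a barrier adds three changes: zero-point energy, thermal enthalpy, and entropy times minus the temperature. This step's barrier: 43.9 kcal/mol in electronic energy, 41.4 kcal/mol in free energy; the correction is -2.5 kcal/mol. Four in five of 76 counted steps of the class show a correction from -4.3 kcal/mol to -2.5 kcal/mol, median -3.2 kcal/mol; this step's correction lies at the upper end of that range. With only the electronic barrier of a further step in hand: take off 3.2 kcal/mol, keep 1.1 kcal/mol as margin; at least four of five counted steps lay inside. 43.9 kcal/mol less 3.2 kcal/mol leaves 40.7 kcal/mol; computed: 41.4 kcal/mol; the gap, 0.7 kcal/mol, lies inside the margin.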